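`C[C:2]#[N+:8][CH2-:7].CCC[C:4](C)=[CH2:3]>>CCC[C@@:4]1(C)[C:2](C)=[N:8][CH2:7][CH2:3]1`

`C[C:2]#[N+:8][CH2-:7].COC(=O)C[C:4](C)=[CH2:3]>>COC(=O)C[C@@:4]1(C)[C:2](C)=[N:8][CH2:7][CH2:3]1`

Read from left to right, both reactions drawn here are of one class: each is a 1,3-dipolar cycloaddition of a nitrile ylide to an alkene.

The single change between the two structures is the group on C4 of the alkene: the propyl member carries a propyl chain there, and the (methoxycarbonyl)methyl member carries a methylene group bonded to the carbonyl carbon of a methyl ester. The partner of each alkene is the same nitrile ylide, a chain of C2, N8 and C7. C2 bears a methyl group and a triple bond to the positively charged N8, and C7 is a methylene carbon with the formal negative charge. In each alkene, the terminal methylene carbon C3 is doubly bonded to C4, which also bears a methyl group. In both reactions two bonds form, C2-C4 and C7-C3. C4-C3 drops to a single bond, C2 and N8 are joined by a double bond in the product, and no bond is drawn as breaking. The changed group stands directly on C4, an atom at which a new bond forms, and none of its own bonds changes. Each product is a cyclic imine, a five-membered ring of C4, C2, N8, C7 and C3. In it, C4 is a quaternary stereocentre bearing the methyl group, the changed group, C2 and C3.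

Both kinds of energy are computed on one set of geometries, optimised at B3LYP-D3(BJ)/def2-SVP, with the harmonic frequencies from there; at 1.0 kcal/mol or less a gap counts as too close to call; the zero of both barriers is the separated molecules; the level B3LYP-D3(BJ)/def2-SVP and the gas phase apply to every barrier here; the zero-point-corrected energy is the electronic energy plus the zero-point energy of the harmonic vibrations.

In electronic energy one finds a barrier of 6.0 kcal/mol for the propyl member and of 2.0 kcal/mol for the (methoxycarbonyl)methyl member; the gap is 4.0 kcal/mol, and the lower barrier is the (methoxycarbonyl)methyl member's.

In the zero-point-corrected energy the barrier is 6.9 kcal/mol for the propyl member and 3.2 kcal/mol for the (methoxycarbonyl)methyl member: the two lie 3.7 kcal/mol apart, and the (methoxycarbonyl)methyl member has the lower barrier.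

The change from electronic energy to the zero-point-corrected energy moves the propyl member's barrier by +0.9 kcal/mol and the (methoxycarbonyl)methyl member's by +1.2 kcal/mol; taken as the (methoxycarbonyl)methyl member's barrier less the propyl member's, the gap is -4.0 kcal/mol in electronic energy and -3.7 kcal/mol in the zero-point-corrected energy, a move of 0.3 kcal/mol.

With 84 pairs of 96 reactions of this class counted, a single barrier moves by a median of 1.3 kcal/mol, the gap of a pair by a median of 0.1 kcal/mol, signs left aside; eight of ten gaps stay within 0.3 kcal/mol; of the 57 pairs with a called gap in electronic energy the order is the same in the zero-point-corrected energy for 56, the other way round for none and too close to call for 1; this pair is one of those counted.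

As for a further pair of this class, the estimate of the gap in the zero-point-corrected energy is the gap in electronic energy, to within 0.3 kcal/mol in eight cases of ten; the barriers themselves move at least twice as far: 1.3 kcal/mol in the median against 0.1 kcal/mol; how true the harmonic treatment is lies outside these numbers.

For this pair the gap's move is 0.3 kcal/mol: within the 0.3 kcal/mol that covers eight cases of ten; the pair's order holds: the (methoxycarbonyl)methyl member has the lower barrier in electronic energy and in the zero-point-corrected energy.

How often such an estimate holds was counted on some computed cases of the class; for further cases it may hold less often.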